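`[Pd+:5]<-1([CH2:1][CH2:3]c2cc(cc(c2NNC(=O)c2ccc(cc2)N(C)C)Br)Br)<-[P:4](c2ccccc2[P:2]1(C)C)(C)C`

Next to the metal Pd5 sit the phosphorus atoms P2 and P4, which form a five-membered ring with it through an aromatic ring, and the methylene carbon C1: `[Pd+:5]<-1([CH2:1][CH2:3]c2cc(cc(c2NNC(=O)c2ccc(cc2)N(C)C)Br)Br)<-[P:4](c2ccccc2[P:2]1(C)C)(C)C>>[PdH+:5]<-1<-2(<-[P:2](c3ccccc3[P:4]1(C)C)(C)C)<-[CH:3](=[CH2:1]2)c1cc(Br)cc(c1NNC(=O)c1ccc(N(C)C)cc1)Br`. In the starting complex Pd5 carries bis(dimethylphosphino)benzene. Each phosphorus also carries methyl groups. C1 is bonded to C3, and C3 holds H3 and an aryl ring with bromine atoms and a hydrazide chain that ends in a dimethylaminobenzoyl group. Both geometries and energies rest on the neural network potential OrbMol v2. An arrow shows a ligand atom that lends electrons to the metal, and arrows from neighbouring carbons stand together for one side-on hold. The aryl ring and its chain stay on C3 from one drawing to the other. The change drawn is a beta-hydride elimination at cationic palladium. Which atoms change partners? As drawn, Pd5-H3 forms, and C3-H3 breaks; C3 joins Pd5 as part of the bound alkene. Several matters remain open in the drawing. Does the metal already hold H3 before the step begins? At the start H3 and C3 are held by Pd5 in an agostic contact that is not drawn. Which groups face each other across the metal? At the start C1 stands across Pd5 from P4, at the end the former H3 from P2; rearranged forms were not examined. What charge does the complex bear, and does an anion accompany it? The complex is a cation with one charge, computed without a counterion.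

The shape can now be followed through the three points, with the travelling hydrogen taken up first. C3-H3 is 1.18 Å at the start and 1.68 Å at the saddle. Pd5-H3 is 1.60 Å at the transition state and 1.57 Å at the end. The carbon chain on the metal comes next. At the start Pd5-C3 is 2.34 Å, at the transition state 2.26 Å. Pd5-C1 stands at 2.14 Å in the transition structure, against 2.03 Å at the start and 2.29 Å at the end. C1-C3 passes from 1.50 Å through 1.41 Å at the transition state to 1.36 Å. The phosphorus atoms complete the picture. At the start Pd5-P4 is 2.35 Å, at the saddle point 2.28 Å, at the end 2.23 Å. Pd5-P2 is 2.24 Å at the start, 2.31 Å at the saddle and 2.36 Å at the end.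

The energies rest on a stated procedure. OrbMol v2 was fitted to ωB97M-V/def2-TZVPD; a small network taught at this level on similar steps corrected the electronic energies. Zero-point energy is not part of the electronic energies, while a hydrogen moves in this step. The measure is gas-phase electronic energy, from the first minimum, if nothing else is said. The path crosses a saddle point 4.8 kcal/mol above the start in electronic energy. The same crossing carries an activation barrier of 4.2 kcal/mol in free energy (298 K, one atmosphere, low modes treated after Grimme). One initial conformer stands behind the barrier. The end lies at 0.8 kcal/mol in electronic energy against the start, which counts as level. The thermal terms come from the uncorrected potential. In free energy at 298 K, end minus start is 0.8 kcal/mol.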